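A: The forecaster could see the two drawn structures, the list of bonds that change, the method and the medium. It saw nothing that the calculation gave. The reactant is `[H]/N=[C:7]1/[CH:2]([CH2:3]C)/[C:1]1=N/[H]`, a ring of three carbons, C1, C2 and C7. C1 and C7 each carry an exocyclic imine group, and C2 carries the ethyl group through C3.

B: And the product?

A: The product is `[H]/N=[C:1](\[CH:2]=[C:7]=N)[CH2:3]C`, an open chain. C1-C7 breaks and C3-C2 breaks, while C3-C1 forms. The ethyl group now stands on C1, and C2-C7 rises to a double bond, next to the carbon-nitrogen double bond at C7.

B: Which atoms make up the reacting ring at the saddle point?

A: Four of them: C1, C2, C3 and C7.

B: How did the forecaster reason toward a geometry?

A: The forecaster pictured C3 bridging the edge between C1 and C2. It reasoned that three heavy-atom bonds changing at once should put C3 about equally distant from the carbon it leaves and the carbon it joins. The transition state was expected to be central. The forecaster thought that the ring opening would drive the migration, so the breaking bond to C3 should be somewhat shorter than the forming one.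

B: And the height?

A: The forecaster argued that an alkyl group should migrate reluctantly compared with hydrogen, since its bond was thought to be directional. It reasoned that the two imine groups and the opening of the small ring would help. The barrier was expected to fall in the range of thermal skeletal rearrangements of small rings.

B: Now the calculation. What does the saddle point look like?

A: The calculation gives lengths of 2.21 Å for C3-C2 and 1.57 Å for C1-C7 and 1.94 Å for C3-C1 at the transition state.

B: How far has each bond changed there? Define your terms.

A: Here by bond order is meant the Wiberg bond order in the IAO basis, by charge the IAO charge, at B3LYP-D3(BJ)/def2-SVP on the data set's geometries. On the bond that C3 gives up: C3-C2 has made 77% of its change in bond order at the transition state. On the bond that C3 makes: C3-C1 has made 46% of its change in bond order. On the ring bond: C1-C7 has made 26% of its change in bond order.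

B: And over all three?

A: The calculation finds that on average the three forming and breaking bonds stand at 50% of their change in bond order.

B: What about C2-C7?

A: For that bond the calculation gives a bond order of 1.29 for C2-C7.

B: Then the energies. Under which convention?

A: In what comes next, energies are given in electronic energy at B3LYP-D3/TZVP in the gas phase, unless something else is named, and a barrier is counted from the reactant as the data set optimised it on its own. The energies are the RGD1 data set's own, at B3LYP-D3/TZVP; the set assigned the saddle point to this reaction with a trained classifier and reports no path followed from it at a DFT level; bond orders and charges are ours, at B3LYP-D3(BJ)/def2-SVP on the data set's geometries. The data set lists this step in the opposite direction: the side told here as the reactant is the one that it lists as the product, and the barrier told here is counted from the data set's own energies of the saddle point and of that side.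

B: How high is the saddle point?

A: The calculation gives a barrier in electronic energy at B3LYP-D3/TZVP in the gas phase (above the reactant as the data set optimised it on its own) that comes to 77.5 kcal/mol.

B: And between the two sides?

A: The calculation gives a -31.5 kcal/mol reaction energy in electronic energy at B3LYP-D3/TZVP in the gas phase (between the molecules of the two sides, each as the data set optimised it on its own). For the way back it gives a reverse barrier of 109.0 kcal/mol in electronic energy at B3LYP-D3/TZVP in the gas phase (above the product as the data set optimised it on its own).

B: Item by item, then. The look of the transition state?

A: On its position: the blind forecast that the transition state would be central holds: the saddle point is central.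

B: The bond that breaks at C3?

A: On C3-C2: the blind forecast of 1.95 Å for C3-C2 at the transition state came out 0.26 Å too short.

B: The bond that forms?

A: On C3-C1: the forecast of 2.05 Å for C3-C1 came out 0.11 Å too long, which counts as a hit.

B: And the barrier?

A: On the barrier: the blind forecast of 48.0 kcal/mol for the barrier in electronic energy at B3LYP-D3/TZVP in the gas phase (above the reactant as the data set optimised it on its own) came out 29.5 kcal/mol too low.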